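The forecaster thought first of the small ring in the drawing. Here is that drawing: `[H]/N=[C:2]1/C[C:9]1(C)[CH3:3].N[CH:6]=[O:8]>>[H]/N=[C:2](/C[C:9](C)=[CH2:3])[CH:6](N)[OH:8]`. Partner A is `[H]/N=[C:2]1/C[C:9]1(C)[CH3:3]`, which bears C2, C3, H3 and C9, and partner B is `N[CH:6]=[O:8]`, which bears C6 and O8.

I read the structures before anything else. Partner A has a three-membered ring made of C2, C9 and one ring methylene carbon. C2 carries the imine nitrogen. C9 carries two methyl groups, and C3 is one of them. Partner B has C6 double-bonded to O8, with an amino group on C6.

Now the changes, as drawn. C2-C6 forms. H3-O8 forms. C9-C2 breaks. C3-H3 breaks. C9-C3 rises to a double bond, and C6-O8 drops to a single bond. I trace C2, C6, O8, H3, C3, C9 and back to C2. The reacting atoms form a ring of six atoms at the transition state.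

The forecaster pictured an ene-type step in which the ring bond C9-C2 would stand in for a carbon-carbon double bond. It reasoned that the amino group on C6 would make partner B a poor reaction partner. It expected the opening of the small ring to push the step along. The forecaster thought that moving H3 from a plain methyl group to a weakly basic oxygen would be demanding, and it expected a demanding barrier even with that push. The forecaster pictured H3 roughly midway between C3 and O8. It expected H3 slightly closer to O8 than to C3, since the oxygen-hydrogen bond should be the shorter one. The forecaster judged that bond making and bond breaking would balance. It judged that the ring opening would release energy. It concluded that the transition state would be central.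

I turn to the calculation and take one thing at a time. The path runs in one stage.

Which orbital pair lies closest? The gap from the HOMO of partner B to the LUMO of partner A at B3LYP-D3(BJ)/def2-SVP, 6.8 eV, is smaller than the gap from the HOMO of partner A to the LUMO of partner B at B3LYP-D3(BJ)/def2-SVP, 7.1 eV.

Next I need energies. Energies are given in electronic energy at M06-2X/def2-TZVP//B3LYP-D3(BJ)/def2-SVP in the gas phase, unless something else is named, and a barrier is counted from the separated molecules.

What does the climb cost the two molecules? The 60.7 kcal/mol of electronic energy to distort partner A, the 15.7 kcal/mol of electronic energy to distort partner B and the electronic interaction energy of -20.6 kcal/mol between them add up to the barrier of 55.8 kcal/mol in electronic energy above the separated molecules at B3LYP-D3(BJ)/def2-SVP in the gas phase.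

Now the number I am after. This step carries a barrier in electronic energy above the separated molecules at M06-2X/def2-TZVP//B3LYP-D3(BJ)/def2-SVP in the gas phase that comes to 65.4 kcal/mol. The blind forecast of 38.0 kcal/mol for the barrier in electronic energy above the separated molecules at M06-2X/def2-TZVP//B3LYP-D3(BJ)/def2-SVP in the gas phase came out 27.4 kcal/mol too low.

I take the hydrogen next. H3 leaves C3. I begin with a C3-H3 distance of 1.10 Å at the reactant end of the path. Then comes a C3-H3 distance of 1.23 Å at the transition state. The forecast of 1.37 Å for C3-H3 came out 0.14 Å too long.

Now the bond that H3 is heading for. I note an H3-O8 distance of 0.97 Å at the product end of the path. Against that stands an H3-O8 distance of 1.37 Å at the transition state. The forecast of 1.23 Å for H3-O8 came out 0.14 Å too short.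

That settles the hydrogen. I move on to the carbon frame. The ring bond shows a C9-C2 distance of 1.47 Å at the reactant end of the path, then a C9-C2 distance of 1.96 Å at the transition state. The new bond shows a C2-C6 distance of 2.08 Å, then a C2-C6 distance of 1.54 Å at the product end of the path.

Distances alone leave me wanting a second measure, so I switch to bond orders. The bond orders are of Wiberg's kind, in the IAO basis and the charges are IAO charges, at B3LYP-D3(BJ)/def2-SVP.

I start with the pair of new bonds. The saddle point has a bond order of 0.42 for C2-C6 at the transition state and a bond order of 0.30 for H3-O8. The pair of breaking bonds comes next, with a bond order of 0.40 for C9-C2 and a bond order of 0.58 for C3-H3. The two remaining bonds carry a bond order of 1.27 for C9-C3 and a bond order of 1.36 for C6-O8.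

Now the charge. Partner A has given up 0.14 e of charge at the transition state, and partner B has taken up 0.14 e of charge at the transition state. I check the ring atom C9, which holds a charge of 0.00 e on C9 at the reactant end of the path, then a charge of 0.14 e on C9 at the transition state. I check the travelling hydrogen too, which holds a charge of 0.12 e on H3 at the reactant end of the path, then a charge of 0.24 e on H3 at the transition state.

One question is open: how far has each bond come? C2-C6 has covered 45% of the way to its product bond order, and C9-C2 has covered 58% of the way to its product bond order. H3-O8 has covered 36% of the way to its product bond order, and C3-H3 has covered 41% of the way to its product bond order. C3-H3 and H3-O8 are about equally far along at the transition state. The four forming and breaking bonds have made 45% of their change in bond order on average at the transition state. The blind forecast that the transition state would be central holds: the saddle point is central.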